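`N[CH:5]=[O:2].C[CH:3](C)[CH2:1]N`

Six atoms make up the ring at the saddle point: C5, O2, H1, C1, C3 and H3. The two molecules that supply them are the amide `NC=O`, labelled `N[CH:5]=[O:2]`, and the amine `CC(C)CN`, labelled `C[CH:3](C)[CH2:1]N`. The amine carries H3 on C3 and H1 on the neighbouring C1. The amide offers the C5-O2 double bond. Within the ring, C5-H3 forms and O2-H1 forms, while H3-C3 breaks and H1-C1 breaks. C3-C1 rises to a double bond, and C5-O2 drops to a single bond. What leaves the ring is `NCO` and `CC(C)=CN`; two hydrogen atoms have passed from one molecule to the other in the same step.

The drawn structures give the bookkeeping and nothing about the cost. How high does this saddle point lie above the two molecules? And how does that height depend on the level at which the energy is evaluated? A convention is needed to put the question precisely: the level is B3LYP-D3(BJ)/def2-SVP in the gas phase and the energies are given in electronic energy, unless something else is named; a barrier is counted from the separated molecules. The saddle point and the minima on both sides were optimised there, and every other level is a single point on those structures.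

For the geometry's own level the result is a 55.2 kcal/mol barrier in electronic energy above the separated molecules at B3LYP-D3(BJ)/def2-SVP in the gas phase. With the dispersion term left out, the same structures yield a 60.7 kcal/mol barrier in electronic energy above the separated molecules at B3LYP/def2-SVP//B3LYP-D3(BJ)/def2-SVP in the gas phase. Next in the list of levels comes a 62.4 kcal/mol barrier in electronic energy above the separated molecules at M06-2X/def2-TZVP//B3LYP-D3(BJ)/def2-SVP in the gas phase. The remaining level has a 63.1 kcal/mol barrier in electronic energy above the separated molecules at ωB97M-V/def2-TZVP//B3LYP-D3(BJ)/def2-SVP in the gas phase.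

The reaction energy is treated in the same order, beginning with a reaction energy of 23.5 kcal/mol in electronic energy between the separate, relaxed molecules of the two sides at B3LYP-D3(BJ)/def2-SVP in the gas phase. Beside it stand a reaction energy of 22.9 kcal/mol in electronic energy between the separate, relaxed molecules of the two sides at B3LYP/def2-SVP//B3LYP-D3(BJ)/def2-SVP in the gas phase and a reaction energy of 20.5 kcal/mol in electronic energy between the separate, relaxed molecules of the two sides at M06-2X/def2-TZVP//B3LYP-D3(BJ)/def2-SVP in the gas phase. The list closes with a reaction energy of 22.4 kcal/mol in electronic energy between the separate, relaxed molecules of the two sides at ωB97M-V/def2-TZVP//B3LYP-D3(BJ)/def2-SVP in the gas phase.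

There remain the shifts of the barrier against the geometry's own level. As for dispersion, at B3LYP-D3(BJ)/def2-SVP, in electronic energy, the D3(BJ) dispersion term lowers the barrier, counted from the separated molecules, by 5.5 kcal/mol. Going from B3LYP-D3(BJ)/def2-SVP to M06-2X/def2-TZVP//B3LYP-D3(BJ)/def2-SVP, in electronic energy in the gas phase, raises the barrier, counted from the separated molecules, by 7.1 kcal/mol. Going from B3LYP-D3(BJ)/def2-SVP to ωB97M-V/def2-TZVP//B3LYP-D3(BJ)/def2-SVP, in electronic energy in the gas phase, raises the barrier, counted from the separated molecules, by 7.8 kcal/mol.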